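The forecaster thought at once of a plain bimolecular substitution at the allylic carbon. As drawn, `CC(C)(C)[S-:2].C=C[CH2:1][Cl:9]>>C=C[CH2:1][S:2]C(C)(C)C.[Cl-:9]` joins a thiolate that bears a tert-butyl group to allyl chloride. S2-C1 forms, C1-Cl9 breaks, and chloride departs with the negative charge that sulfur brought in. To fix the names, partner A is `CC(C)(C)[S-:2]`, which bears S2, and partner B is `C=C[CH2:1][Cl:9]`, which bears C1 and Cl9.

The forecaster reasoned that a thiolate is a soft and polarizable anion that should attack a saturated carbon readily. It reasoned that the neighbouring double bond would conjugate with the orbital developing at the reacting carbon, which should bring the barrier below that of a simple primary alkyl chloride. The tert-butyl group on sulfur was expected to cost next to nothing, since the attacked carbon would carry only hydrogens and a vinyl group. The forecaster argued that a polar aprotic medium would leave the anion's own reactivity largely in place, so the climb from the free reactants should be an easy one.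

On the geometry, the forecaster assumed that swapping chloride for thiolate would be close to thermoneutral or mildly favourable. It concluded that the transition state should therefore be central, with both partial bonds expected to be stretched to about the same relative degree. The forming bond to sulfur was expected to be the longer of the two partial bonds, since the forecaster pictured sulfur as the larger atom.

Now to what the calculation gives, beginning with the shape of the route: the path has a single stage. At the start the leaving group is bound normally, with C1-Cl9 measuring 1.85 Å at the reactant end of the path. The optimised saddle point has C1-Cl9 measuring 2.18 Å at the transition state. The forecast of 2.30 Å for C1-Cl9 was 0.12 Å too long, which counts as a hit. The sulfur end of the same structure shows S2-C1 measuring 2.87 Å, against S2-C1 measuring 1.85 Å at the product end of the path. For this distance, the blind forecast of 2.50 Å for S2-C1 at the transition state was 0.37 Å too short.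

Lengths say only so much about how much bonding is there, and a word on definitions is needed: bond orders are Wiberg bond orders in the IAO basis and charges are IAO charges, at B3LYP-D3(BJ)/ma-def2-SVP (with p functions on hydrogen). By that count the saddle point carries a bond order of 0.22 for S2-C1 at the transition state and a bond order of 0.57 for C1-Cl9. Set against the end points of each bond, S2-C1 has covered 21% of the way to its product bond order, and C1-Cl9 has covered 38% of the way to its product bond order. Over the pair, the two forming and breaking bonds have made 30% of their change in bond order on average. As to where on the path the saddle point lies, the blind forecast that the transition state would be central does not hold: the saddle point is early.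

The charges tell where the negative charge sits along the way. Sulfur goes from a charge of -0.90 e on S2 at the reactant end of the path to a charge of -0.71 e on S2 at the transition state. Chlorine goes from a charge of -0.19 e on Cl9 at the reactant end of the path to a charge of -0.51 e on Cl9 at the transition state.

That leaves the energies, and their convention comes with them: what follows is electronic energy at M06-2X/def2-TZVP on geometries from B3LYP-D3(BJ)/ma-def2-SVP (with p functions on hydrogen) in a conductor-like polarizable continuum model of acetonitrile wherever nothing else is named, with each barrier counted from the separated molecules; the geometries were optimised in that medium too. From start to finish the substitution comes with a -33.7 kcal/mol reaction energy in electronic energy between the separate, relaxed molecules of the two sides at M06-2X/def2-TZVP//B3LYP-D3(BJ)/ma-def2-SVP (with p functions on hydrogen) in a conductor-like polarizable continuum model of acetonitrile. At this level, the substitution is more downhill than the forecaster's guess of close to thermoneutral or mildly favourable. The climb to the saddle point comes out as a barrier of 9.5 kcal/mol in electronic energy above the separated molecules at M06-2X/def2-TZVP//B3LYP-D3(BJ)/ma-def2-SVP (with p functions on hydrogen) in a conductor-like polarizable continuum model of acetonitrile. The blind forecast of 11.0 kcal/mol for the barrier in electronic energy above the separated molecules at M06-2X/def2-TZVP//B3LYP-D3(BJ)/ma-def2-SVP (with p functions on hydrogen) in a conductor-like polarizable continuum model of acetonitrile was 1.5 kcal/mol too high, which counts as a hit.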